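`C[C:2](=O)[NH2:7].N[CH:9](N)O`

The bonds at stake are C9-C2, H9-N7, C9-H9 and C2-N7, and they stand in this reaction: `C[C:2](=O)[NH2:7].N[CH:9](N)O>>C[C:2](=O)[C:9](N)(N)O.[NH3:7]`. In this step a carbon-carbon bond forms, a hydrogen-nitrogen bond forms, a carbon-hydrogen bond breaks and a carbon-nitrogen bond breaks; the steps of its class, steps that start from two molecules, taken from a public data set and computed anew, all share this pattern of bonds between the same elements. Of a structure only the changing bonds, and which of them have an atom in common, decide on membership; 10 non-hydrogen atoms is the largest member's size. One molecule is acetamide, whose carbonyl carbon C2 carries a methyl group, a double-bonded oxygen and the amide nitrogen N7 with its two hydrogens. The other is diaminomethanol, built on a single carbon, C9, with four single bonds: to two amino groups, to a hydroxyl group and to the hydrogen H9. Both molecules are neutral as drawn and neither contains a ring. C2-N7 breaks at the carbonyl carbon and C9-H9 breaks at the other carbon. H9 passes to the nitrogen, where H9-N7 forms, and C9 takes the place that N7 held on C2, where C9-C2 forms. The reacting atoms are C2, N7, H9 and C9, and at the saddle point they form a ring of four atoms. The new molecule carries a carbon-carbon bond: C2 now bears the methyl group, the oxygen and C9, and C9 bears C2, the two amino groups and the hydroxyl group. N7 now bears the former H9 beside its two hydrogens and leaves as ammonia, `N`. On geometries from B3LYP-D3(BJ)/def2-SVP throughout: electronic energies in the gas phase, with barriers from the separated molecules. Between B3LYP-D3(BJ)/def2-SVP and ωB97M-V/def2-TZVP this step's barrier moves by +6.3 kcal/mol: from 72.5 kcal/mol to 78.8 kcal/mol. For that change the class's median is +4.6 kcal/mol over 130 steps computed alike; eight of ten lie between +3.1 kcal/mol and +6.4 kcal/mol; this step lies inside that span. For a next step of this class computed alike, add the class's median to its barrier at B3LYP-D3(BJ)/def2-SVP and allow 1.8 kcal/mol either way for the barrier at ωB97M-V/def2-TZVP: it held in eight of ten or more of these steps. Taken as it is, this step's barrier at B3LYP-D3(BJ)/def2-SVP misses the one at ωB97M-V/def2-TZVP by 6.3 kcal/mol; the sum with the median, 77.1 kcal/mol, is 1.7 kcal/mol off, within the allowance. This step belongs to the 130 steps counted.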